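The forecaster could see the drawn structures, the bonds that change, the level and the medium; it could see no computed number. The step as drawn is `CC(=O)O[C@H]1C(C)(C)[C@@H:6]2[CH:5]=[CH:2][C@H:9]1[C:7](=O)[O:8]2>>O=[C:7]=[O:8].CC(=O)O[C@H]1C(C)(C)[CH:6]=[CH:5][CH:2]=[CH:9]1`.

As drawn, from left to right, this step is a retro-Diels-Alder loss of carbon dioxide from the bicyclic adduct of a 2-pyrone and an alkene.

In the reactant `CC(=O)O[C@@H]1[C@H:9]2[CH:2]=[CH:5][C@H:6]([O:8][C:7]2=O)C1(C)C`, C6 and C9 are the two bridgeheads of a bicycle, and three bridges join them. One bridge consists of C5 and C2, which carry the double bond. A second is the lactone bridge of O8 and C7, with O8 on C6 and C7 on C9. The third holds two saturated ring carbons: the one with the two methyl groups stands on C6, and the one with the acetate stands on C9. Neither the acetate nor the two methyl groups stand on a bond that changes. Two bonds break, C9-C7 and C6-O8, and the lactone bridge leaves as carbon dioxide, `O=[C:7]=[O:8]`. What stays behind is the six-membered ring of `CC(=O)O[C@@H]1[CH:9]=[CH:2][CH:5]=[CH:6]C1(C)C`, which still carries the acetate and the two methyl groups. C5-C6 rises to a double bond, C9-C2 rises to a double bond, and C2-C5 drops to a single bond. O8-C7 rises to a double bond.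

From these structures the forecaster reasoned that a very stable small molecule would leave and that conjugation would appear in the ring. It judged that the step should be strongly exothermic. The forecaster concluded that the transition state should sit early on the path, with both breaking bonds stretched well short of full scission. The forecaster thought that the carbonyl carbon would already be partly prepared to become carbon dioxide. It expected a barrier beneath that of the corresponding all-carbon case. The forecaster assumed that C6-O8 would be the weaker and the more polar of the two bonds. It expected that bond to stretch further at the transition state, with C9-C7 stretching less. The forecaster guessed a figure for the barrier and one for each of the two lengths.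

The calculation locates a saddle point with a single imaginary frequency of 512i cm-1. The path has a single stage.

The carbon-carbon bond comes first. The optimised reactant has C9-C7 measuring 1.53 Å at the reactant end of the path. The saddle point has C9-C7 measuring 1.80 Å at the transition state. The forecast of 2.00 Å for C9-C7 is 0.20 Å longer than the calculated value.

The carbon-oxygen bond is next. The path begins with C6-O8 measuring 1.45 Å at the reactant end of the path. The optimised saddle point then carries C6-O8 measuring 2.18 Å at the transition state. The forecast of 2.10 Å for C6-O8 is 0.08 Å shorter than the calculated value and counts as a hit.

How high does this structure lie? Barriers are counted from the minimum at the reactant end of the path; unless something else is named they are given in electronic energy, in the gas phase, at ωB97M-V/def2-TZVP//B3LYP-D3(BJ)/def2-SVP. With the saddle point and the minima on both sides kept as optimised at B3LYP-D3(BJ)/def2-SVP, the barrier in electronic energy above the minimum at the reactant end of the path in the gas phase comes to 31.7 kcal/mol at B3LYP-D3(BJ)/def2-SVP, 40.7 kcal/mol at M06-2X/6-31G(d), 39.1 kcal/mol at ωB97X-D/def2-SVP, 37.0 kcal/mol at ωB97X-D/def2-TZVP and 38.7 kcal/mol at ωB97M-V/def2-TZVP. The blind forecast of 30.0 kcal/mol for the barrier in electronic energy above the minimum at the reactant end of the path at ωB97M-V/def2-TZVP//B3LYP-D3(BJ)/def2-SVP in the gas phase lies 8.7 kcal/mol under the calculated value.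

How does the step end? The path closes with a reaction energy of -6.3 kcal/mol in electronic energy between the minima at the two ends of the path at ωB97M-V/def2-TZVP//B3LYP-D3(BJ)/def2-SVP in the gas phase.

Continuum surroundings are a further question. Going from the gas phase to a conductor-like polarizable continuum model of acetonitrile at B3LYP-D3(BJ)/def2-SVP, in electronic energy, lowers the barrier, counted from the reactant at its lowest located minimum, by 1.8 kcal/mol. Going from the gas phase to a conductor-like polarizable continuum model of toluene at B3LYP-D3(BJ)/def2-SVP, in electronic energy, moves the barrier, counted from the reactant at its lowest located minimum, by 0.9 kcal/mol, which counts as about the same.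

What remains is the bonding at the saddle point. The charges are IAO charges and the bond orders are of Wiberg's kind, in the IAO basis, at B3LYP-D3(BJ)/def2-SVP. The two breaking bonds stand at C9-C7 with a bond order of 0.58 at the transition state and C6-O8 with a bond order of 0.28. The ring shows C9-C2 with a bond order of 1.26, C5-C6 with a bond order of 1.42 and C2-C5 with a bond order of 1.46. The departing carbon dioxide shows O8-C7 with a bond order of 1.50.

C9-C7 has covered 38% of the way to its product bond order, and C6-O8 has covered 70% of the way to its product bond order. The two breaking bonds have made 54% of their change in bond order on average. As for the sequence, along the path C6-O8 changes before C9-C7. The imaginary mode adds a view of the motion itself. C9-C7 makes up 66% of the stretching of the two breaking bonds in the imaginary mode, and C6-O8 makes up 34% of the stretching of the two breaking bonds in the imaginary mode.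

That leaves the position of the saddle point along the path. The blind forecast that the transition state would be early does not hold: this is a central transition state.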